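As drawn, `CO/[C:3]([C:1](=[OH+])[CH:5]=[CH2:7])=[CH:6]\Cl>>CO[C:3]1=[C:1](O)[CH+:5][CH2:7][C@H:6]1Cl` has a protonated carbonyl group at C1, flanked by two carbon-carbon double bonds. The step drawn here, read from left to right, is a Nazarov cyclisation. The reactant carries one positive formal charge, drawn on the carbonyl oxygen, and this oxygen also bears one hydrogen. C1 has two carbon neighbours, C3 and C5. C3 bears a methoxy group and is doubly bonded to C6, which carries one hydrogen and a chlorine atom. C5 bears one hydrogen and is doubly bonded to C7, a terminal methylene carbon. The five carbons thus form an open chain running C6, C3, C1, C5, C7, with a substituted alkene on one side of C1 and an unsubstituted vinyl group on the other. The reacting ends of this chain are C6, with its chlorine atom, and C7, with its two hydrogens. The new bond C7-C6 forms between these ends and closes the chain into a ring. In the same step, C7-C5 drops to a single bond and C3-C6 drops to a single bond. The product `CO[C:3]1=[C:1](O)[CH+:5][CH2:7][C@H:6]1Cl` contains an all-carbon five-membered ring. In it, C6 is a stereocentre bearing hydrogen and chlorine, and C7 is a ring methylene group. The drawn ring double bond carries the methoxy group at C3 and a neutral hydroxyl group at C1, and the positive charge is drawn on C5, which bears one hydrogen. B3LYP-D3(BJ)/def2-SVP, gas phase, for energies, geometries and harmonic frequencies alike; in this class one molecule passes through the saddle point, and both barriers count from the reactant at its lowest located minimum. Vibrations keep half a quantum each even at absolute zero: the zero-point energy; its change on the way to the saddle point goes into the barrier. This reaction's barrier: 17.9 kcal/mol in electronic energy, 17.3 kcal/mol with zero-point energy; the correction is -0.6 kcal/mol. 133 reactions of the class are counted: their median correction is -0.8 kcal/mol, and four of five run from -1.0 kcal/mol to -0.5 kcal/mol. What to try on a further reaction of the class: take off 0.8 kcal/mol, allow a margin of 0.3 kcal/mol; at least four cases in five stayed inside that. 17.9 kcal/mol less 0.8 kcal/mol leaves 17.1 kcal/mol; computed: 17.3 kcal/mol; the gap, 0.2 kcal/mol, lies inside the margin.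

How often such an estimate holds was counted on some computed cases of the class; for further cases it may hold less often.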